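How high is the barrier in `Cl[B:7](Cl)[CH2:8]/[CH:9]=[CH:3]/Oc1ccccc1>>Cl[B:7](Cl)[C@@H:3](Oc1ccccc1)[CH:9]=[CH2:8]`, and what does the transition state look like?

Looking only at these structures, the forecaster pictured boron bridging C8 and C3, with C9 in the middle. The step drawn here, read from left to right, is a 1,3-borotropic shift of an allylboron compound.

Let us read the drawing slowly. On the left, B7 carries two chlorines and is joined to C8, a methylene end. The double bond lies between C9 and C3, and C3 carries the phenoxy group. On the right, B7 sits on C3, which keeps its phenoxy group, and C8 has become the end of a terminal alkene. So B7-C3 forms and B7-C8 breaks, while C9-C3 drops to a single bond and C8-C9 rises to a double bond.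

The forecaster reasoned that the empty orbital on boron would drive the process. It thought the two chlorines would donate into that orbital, blunt its acidity and raise the barrier. It expected the phenoxy group to push density into the alkene, but mistook C3 for the more nucleophilic end, which in this enol ether is C9, and on that premise thought the group should assist the approach of boron. The forecaster judged that these two effects would fix its barrier between them. The forecaster argued that the oxygen lone pair would lose its conjugation with the alkene in the product, and that the product should therefore lie above the reactant. It concluded that the transition state should be central. For the geometry it expected B7-C3 and B7-C8 to be nearly equal, both stretched beyond a normal boron-carbon single bond. It expected B7-C8 to be the slightly longer of the two.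

Now we can go through the calculation, one question at a time, beginning with the energies. Unless something else is named, an energy here is an enthalpy at ωB97M-V/def2-TZVP on geometries from B3LYP-D3(BJ)/def2-SVP in the gas phase and a barrier is counted from the reactant at its lowest located minimum. Between the two ends of the path the calculation has a reaction energy of 4.6 kcal/mol in enthalpy between the reactant and the product, each at its lowest located minimum at ωB97M-V/def2-TZVP//B3LYP-D3(BJ)/def2-SVP in the gas phase. The climb from the reactant comes out as a barrier of 23.2 kcal/mol in enthalpy above the reactant at its lowest located minimum at ωB97M-V/def2-TZVP//B3LYP-D3(BJ)/def2-SVP in the gas phase. The blind forecast of 18.0 kcal/mol for the barrier in enthalpy above the reactant at its lowest located minimum at ωB97M-V/def2-TZVP//B3LYP-D3(BJ)/def2-SVP in the gas phase was 5.2 kcal/mol too low.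

Next take the two bonds at boron, starting with the one that forms. The optimised saddle point has B7-C3 measuring 1.74 Å at the transition state, and the path ends with B7-C3 measuring 1.59 Å at the product end of the path. The blind forecast of 2.08 Å for B7-C3 at the transition state was 0.34 Å too long.

Then comes the bond that breaks. The path starts with B7-C8 measuring 1.57 Å at the reactant end of the path, and the saddle point has B7-C8 measuring 1.90 Å at the transition state. The forecast of 2.14 Å for B7-C8 was 0.24 Å too long. Setting the two side by side, B7-C3 at the transition state, 1.74 Å, is shorter than B7-C8, 1.90 Å.

Lengths are one measure, and bond orders are another. By bond order is meant the Wiberg bond order in the IAO basis, by charge the IAO charge, at B3LYP-D3(BJ)/def2-SVP. The saddle point has a bond order of 0.65 for B7-C3 at the transition state and a bond order of 0.53 for B7-C8. In the carbon chain it has a bond order of 1.35 for C8-C9 and a bond order of 1.16 for C9-C3.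

From these orders we can ask how far each bond has come. B7-C3 has covered 68% of the way to its product bond order, and B7-C8 has covered 48% of the way to its product bond order. At the transition state, B7-C8 is less advanced than B7-C3. The path has a single stage. The two forming and breaking bonds have made 58% of their change in bond order on average at the transition state. As for where the saddle point lies along the path, the blind forecast that the transition state would be central holds: the transition state is central.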